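`C1CC1[N+:7](=[CH2:4])[O-:8].C1COC(C[C:6]#[CH:3])O1`

Let us begin on the board with a ring of five atoms, the ring in which the bonds change: C4, N7 and O8 from one molecule, C3 and C6 from the other. Here is the step as drawn: `C1CC1[N+:7](=[CH2:4])[O-:8].C1COC(C[C:6]#[CH:3])O1>>C1COC(C[C:6]2=[CH:3][O:8][N:7](C3CC3)[CH2:4]2)O1`. The step drawn here, read from left to right, is a 1,3-dipolar cycloaddition of a nitrone to an alkyne.

Take the left-hand molecule, `[CH2:4]=[N+:7]([O-:8])C1CC1`. C4 is a methylene carbon, doubly bonded to N7. N7 carries the formal positive charge and a cyclopropyl group, and O8, singly bonded to N7, carries the formal negative charge. So C4, N7 and O8 make a chain of three atoms, and its two ends, C4 and O8, are the atoms that take on new partners.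

Now the other molecule, `[CH:3]#[C:6]CC1OCCO1`. C3 is the terminal alkyne carbon and bears a hydrogen. C6, the inner alkyne carbon, carries a methylene group that leads to a saturated ring with two oxygen atoms. That oxygen ring and the cyclopropyl group stand outside the five atoms we have circled.

We read the two sides of the arrow against each other. Two bonds form, C4-C6 and O8-C3, and they close the ring. C4-N7 drops to a single bond. C6-C3 is a triple bond on the left of the arrow and a double bond on the right, inside the new ring.

Two conventions go on the board. For the energies, what follows is electronic energy at B3LYP-D3(BJ)/def2-SVP in the gas phase, with each barrier counted from the complex of the two partners, wherever nothing else is named. For the bonds, by bond order is meant the Wiberg bond order in the IAO basis, by charge the IAO charge.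

We walk the path from the reactant end. Our eyes go to C4-C6 and O8-C3: the point at 26% of the stretch of the path in which the bonds change has an electronic energy at B3LYP-D3(BJ)/def2-SVP in the gas phase of 14.2 kcal/mol above the complex of the two partners, with 2.33 Å for C4-C6 (bond order 0.19), 2.27 Å for O8-C3 (0.18).

Where does the transition state lie? The transition state lies at 41% of the stretch of the path in which the bonds change. How high does it stand? The calculation gives a barrier of 16.7 kcal/mol in electronic energy above the complex of the two partners at B3LYP-D3(BJ)/def2-SVP in the gas phase. Beside it stands a barrier of 20.1 kcal/mol in electronic energy above the complex of the two partners at ωB97M-V/def2-TZVP//B3LYP-D3(BJ)/def2-SVP in the gas phase.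

How far have the two forming bonds come at the transition state? Early or late is judged here by the bond orders: on average the two forming bonds have come 34% of their way at the transition state (early under 40%, late over 60%), which makes it early; the place on the way, in per cent of the stretch, is a second measure. Along the path the bonds change in one stage.

We turn to C4-C6 and O8-C3 once more: the point at 97% of the stretch of the path in which the bonds change has an electronic energy at B3LYP-D3(BJ)/def2-SVP in the gas phase of 28.5 kcal/mol below the complex of the two partners, with 1.55 Å for C4-C6 (bond order 0.96), 1.49 Å for O8-C3 (0.97). The point at 97% of that stretch is not the path's end: its energy stands 11.1 kcal/mol above the minimum at the product end of the path. The calculation finds a reaction energy that comes to -39.6 kcal/mol in electronic energy between the minima at the two ends of the path at B3LYP-D3(BJ)/def2-SVP in the gas phase.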